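`CC(C)(C)[O-:6].C=C[C@@H]1[CH2:5][O:8]1`

The drawn structures show an alkoxide and an epoxide. O6 carries the formal negative charge and sits on a tertiary carbon with three methyl groups. C5 is the methylene carbon of a three-membered ring, and O8 is the ring oxygen. The other ring carbon is a stereocentre and bears a vinyl group. To fix the names, partner A is `CC(C)(C)[O-:6]`, which bears O6, and partner B is `C=C[C@@H]1[CH2:5][O:8]1`, which bears C5 and O8.

The product tells which bonds are involved. O6-C5 forms, and C5-O8 breaks, so the ring opens and the formal negative charge ends on O8. The carbon with the vinyl group keeps all its bonds.

How does O6 stand relative to the departing oxygen at the saddle point? The optimised structure has an angle O6-C5-O8 of 164° at the transition state.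

How long are the two bonds there? In that same structure, O6-C5 at the transition state, 2.16 Å, is longer than C5-O8, 1.77 Å. For reference, the ring bond starts with C5-O8 measuring 1.43 Å at the reactant end of the path, and the new ether bond ends with O6-C5 measuring 1.43 Å at the product end of the path.

How much of the bonding has changed at this point? Here the bond orders are of Wiberg's kind, in the IAO basis and the charges are IAO charges, at B3LYP-D3(BJ)/ma-def2-SVP (with p functions on hydrogen). By that count, O6-C5 has made 28% of its change in bond order at the transition state, and C5-O8 has made 41% of its change in bond order. As for its place between the two ends, this is an early transition state.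

Does the negative charge already move across C5? On the attacking oxygen the calculation finds -1.02 e on O6 at the reactant end of the path and -0.85 e on O6 at the transition state. The ring oxygen carries -0.47 e on O8 at the reactant end of the path and -0.69 e on O8 at the transition state.

Which direction of electron flow do the frontier orbitals offer? Computed for the two partners, the gap from the HOMO of partner B to the LUMO of partner A at B3LYP-D3(BJ)/ma-def2-SVP (with p functions on hydrogen), 7.6 eV, is larger than the gap from the HOMO of partner A to the LUMO of partner B at B3LYP-D3(BJ)/ma-def2-SVP (with p functions on hydrogen), 4.3 eV.

What does it cost to bring each partner into shape? An energy is now needed, and energies are given in electronic energy at ωB97M-V/def2-TZVP//B3LYP-D3(BJ)/ma-def2-SVP (with p functions on hydrogen) in a conductor-like polarizable continuum model of methanol, unless something else is named, and a barrier is counted from the complex of the two partners; the geometries were optimised in that medium too. For the two deformations, the electronic distortion energy of partner A at B3LYP-D3(BJ)/ma-def2-SVP (with p functions on hydrogen) in a conductor-like polarizable continuum model of methanol, 0.2 kcal/mol, is smaller than that of partner B, 18.5 kcal/mol. Set against these costs is an electronic interaction energy of -7.3 kcal/mol between the two distorted partners at the transition state at B3LYP-D3(BJ)/ma-def2-SVP (with p functions on hydrogen) in a conductor-like polarizable continuum model of methanol.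

How high is the barrier, then? The climb comes out as a 14.8 kcal/mol barrier in electronic energy above the complex of the two partners at ωB97M-V/def2-TZVP//B3LYP-D3(BJ)/ma-def2-SVP (with p functions on hydrogen) in a conductor-like polarizable continuum model of methanol.

Where does the step end? The opened alkoxide `C=C[C@@H]([O-])COC(C)(C)C` is reached with a reaction energy of -22.9 kcal/mol in electronic energy between the minima at the two ends of the path at ωB97M-V/def2-TZVP//B3LYP-D3(BJ)/ma-def2-SVP (with p functions on hydrogen) in a conductor-like polarizable continuum model of methanol.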